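Isoxazole is the central ring of `[C:5]([NH:6][c:3]1c(c(no1)-c1c(cc(O)c(c1)Cl)O)-c1ccc(OC)cc1)(=[O:4])[C:2](C)(C)C`, case A: its middle carbon holds a methoxyphenyl group, the carbon beside the ring nitrogen holds a benzene ring bearing chlorine and hydroxyl groups, and C3, bonded to the ring oxygen, holds the amide nitrogen N6. The rings of `[C:7](=[O:9])([NH:8][c:11]1c(scc1)C(OC)=O)CN(C)c1ccccc1`, case B, are a thiophene and a phenyl group joined only through an amide chain: the thiophene carbon beside sulfur holds a methyl ester, the next carbon, C11, holds the amide nitrogen N8, and C7 leads through a methylene group to a nitrogen bearing the methyl and phenyl groups. The neural network potential OrbMol v2 supplied coordinates and energies. At the moving part the drawings share one pattern: a carbonyl carbon joined to a nitrogen that holds a hydrogen and a carbon of an aromatic ring. The step, each time, is a rotation around the carbon-nitrogen bond in an N-aryl amide. The neighbours differ: C5 carries a tertiary butyl group through C2, whereas C7 carries the methylene arm, and N6 sits on an isoxazole carbon, whereas N8 sits on a thiophene carbon beside the ester-bearing carbon. In case A, O4 serves as the reference atom on the carbonyl side, and H6 and C3 are the groups on N6. In the form it leaves C3 of case A stands on the side of O4, and in the form it reaches H6 does. C3-N6 of case A turns as well on the way, and C5-C2 of case A turns as well on the way. C5-N6 of case A is 1.39 Å in the form it leaves, 1.47 Å at the transition state and 1.40 Å in the form it reaches. Barriers count from the starting form, in gas-phase electronic energy. The computation yields a barrier of 9.6 kcal/mol for case A. A single starting conformer stands behind each barrier. The end of case A lies 1.8 kcal/mol above the start. One transition state was found in each molecule, and others may exist. The thiophene amide follows the same bookkeeping, with O9 as the reference atom on the carbonyl side. C11 and H8 of case B trade places: C11 is on the side of O9 in the form it leaves, H8 in the form it reaches. In the form it leaves C7-N8 of case B is 1.37 Å, at the saddle point 1.44 Å, in the form it reaches 1.38 Å. The same motion then meets a saddle point 16.9 kcal/mol above the start for case B. The step of case B ends 6.1 kcal/mol above its start. OrbMol v2 imitates ωB97M-V with def2-TZVPD. How far apart do the two saddle points lie? The barrier of case B is 7.3 kcal/mol higher than that of case A. The methoxyphenyl and chlorinated rings belong to case A alone, as the ester and the methylene arm belong to case B. These molecules differ in more than the groups next to the axis.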